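`C[C:1](=[C:9]=O)/[N:8]=[C:4](\C)N`

Four bonds have to be made or changed here, and you name them by their labels: C4-C9, C1-C9, C1-N8 and C4-N8, in the reaction drawn as `C[C:1](=[C:9]=O)/[N:8]=[C:4](\C)N>>C[C:1]1=[N:8][C:4](C)(N)[C:9]1=O`. Sorted by what happens to the bonds, this step stands with steps that start from one molecule, from a public data set, recomputed alike, in which likewise a carbon-carbon bond forms, a carbon-nitrogen single bond becomes a double bond, a carbon-carbon double bond becomes a single bond and a carbon-nitrogen double bond becomes a single bond. Membership goes by the changing bonds and by which of them share an atom, not by what else the molecule bears; the largest member has 10 non-hydrogen atoms. What do you start from? One open-chain molecule, `C[C:1](=[C:9]=O)/[N:8]=[C:4](\C)N`, with a ketene unit at one end and an amidine unit at the other. C9 carries the oxygen through a double bond and stands doubly bonded to C1. C1 bears a methyl group and a single bond to N8. N8 is doubly bonded to C4, and C4 bears a methyl group and an amino group. Which atoms join? Look along the chain C9, C1, N8, C4: its two end carbons meet, and C4-C9 forms. C1-C9 drops to a single bond, C1-N8 rises to a double bond, and C4-N8 drops to a single bond. And what is new in the product, `C[C:1]1=[N:8][C:4](C)(N)[C:9]1=O`? A ring of four atoms, C1, N8, C4 and C9. C4 now bears four single bonds: to its methyl group, its amino group, N8 and C9. C9 is now a ring ketone carbon. Gas phase, electronic energies, barriers from the minimum at the reactant end of the path; the geometries come from B3LYP-D3(BJ)/def2-SVP. Between B3LYP/def2-SVP and B3LYP-D3(BJ)/def2-SVP this step's barrier moves by -0.2 kcal/mol: from 30.8 kcal/mol to 30.6 kcal/mol. Over 289 steps of the class, computed alike, that change has a median of -0.3 kcal/mol; its middle eight tenths run from -0.8 kcal/mol to +0.1 kcal/mol: this step lies inside that span. A small median move, -0.3 kcal/mol: the allowance is what to mind; what carries over to a next step computed alike is the barrier at B3LYP/def2-SVP plus the class's median, with an allowance of 0.5 kcal/mol, as an estimate of the barrier at B3LYP-D3(BJ)/def2-SVP: it held in eight of ten or more of these steps. Left as it stands, this step's 30.8 kcal/mol at B3LYP/def2-SVP lies 0.2 kcal/mol from its barrier at B3LYP-D3(BJ)/def2-SVP; the sum with the median, 30.5 kcal/mol, is 0.1 kcal/mol off, within the allowance. This step is one of the 289 steps counted.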